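`COc1ccc([C:7](=[O:5])/[CH:1]=[CH:3]\[O:8][C:2](C)=O)cc1`

Trust the drawing first, and nothing else yet. C7 carries a para-methoxyphenyl ring and the ketone oxygen O5. C7 is joined to C1, C1 is double-bonded to C3, and C3 carries O8. O8 bears the acetyl carbon C2, and C2 carries a methyl group and its own carbonyl oxygen. C1 and C3 each carry one hydrogen.

The step as drawn is `COc1ccc([C:7](=[O:5])/[CH:1]=[CH:3]\[O:8][C:2](C)=O)cc1>>COc1ccc(/[C:7]([O:5][C:2](C)=O)=[CH:1]/[CH:3]=[O:8])cc1`.

The step drawn here, read from left to right, is a 1,5-shift of an acyl group between the two oxygens of an enol ester of a 1,3-dicarbonyl compound.

In the drawing, O5-C2 forms and O8-C2 breaks. O5-C7 drops to a single bond and C1-C3 drops to a single bond. C7-C1 rises to a double bond and C3-O8 rises to a double bond.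

The forecaster pictured the attack of O5 on C2 as addition to an ester carbonyl and the departure of O8 as expulsion of an alkoxide-type leaving group. It reasoned that addition should come first and elimination then. The forecaster argued that a neutral transfer between oxygens with no proton relay should be demanding, because the nucleophile would be an uncharged carbonyl oxygen and charge would have to build up at C2 and O8. It reasoned that O5 would close on C2 while O8-C2 stayed largely intact, so the forming bond should change earlier. The forecaster expected the transition state to sit centrally between reactant and product and the path to run in two stages through that one transition state.

The level is B3LYP-D3(BJ)/def2-SVP in the gas phase and the energies are given in electronic energy, unless something else is named; a barrier is counted from the minimum at the reactant end of the path. Bond orders are Wiberg bond orders in the IAO basis and charges are IAO charges.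

How far do O5 and O8 stand from C2 close to the crest?

51% into the stretch of the path in which the bonds change, the electronic energy at B3LYP-D3(BJ)/def2-SVP in the gas phase stands at 11.7 kcal/mol above the minimum at the reactant end of the path; O5-C2 is 1.79 Å long (bond order 0.42), O8-C2 is 1.71 Å long (0.52).

And where exactly is the saddle point?

The transition state comes at 54% of the stretch of the path in which the bonds change. The blind forecast that the transition state would be central holds: judged by how far the bond changes have come at the transition state, 50% on average (under 40% early, over 60% late), the transition state is central; the per cent of the stretch says where it lies on the way, which is another measure.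

Do O5-C2 and O8-C2 really move one after the other?

The blind forecast that O5-C2 would change before O8-C2 along the path does not hold: along the path O8-C2 and O5-C2 change together.

As to the profile of the bond changes, the forecast that the path would run in two stages does not hold: along the path the bonds change in one stage.

What does it cost to carry C2 from O8 to O5?

The calculation gives a barrier in electronic energy above the minimum at the reactant end of the path at ωB97M-V/def2-TZVP//B3LYP-D3(BJ)/def2-SVP in the gas phase that comes to 14.2 kcal/mol. The path itself has a barrier in electronic energy above the minimum at the reactant end of the path at B3LYP-D3(BJ)/def2-SVP in the gas phase that comes to 11.8 kcal/mol. The blind forecast of 28.0 kcal/mol for the barrier in electronic energy above the minimum at the reactant end of the path at B3LYP-D3(BJ)/def2-SVP in the gas phase came out 16.2 kcal/mol too high.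

Past the crest, what remains between O8 and C2, and how firmly is C2 bound to O5?

97% into the stretch of the path in which the bonds change, the electronic energy at B3LYP-D3(BJ)/def2-SVP in the gas phase stands at 2.1 kcal/mol above the minimum at the reactant end of the path; O5-C2 is 1.42 Å long (bond order 0.89), O8-C2 is 2.39 Å long (0.06).

The point at 97% of that stretch is not the path's end: its energy stands 2.2 kcal/mol above the minimum at the product end of the path.

The step comes with a -0.1 kcal/mol reaction energy in electronic energy between the minima at the two ends of the path at B3LYP-D3(BJ)/def2-SVP in the gas phase.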